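How do I read the step `O=[CH:7][CH2:9][C:6]#[CH:8]>>O=[CH:7][CH:8]=[C:6]=[CH2:9]`, and how high is its barrier?

Start with what the drawing shows. The left side is a chain of four carbons with an aldehyde group at one end and a terminal alkyne at the other. C7 is the aldehyde carbon: it bears the oxygen through a double bond, one hydrogen, and C9. C9 is a methylene carbon standing between the two groups, bonded to C7 and to C6. C6 is the inner alkyne carbon and bears no hydrogen, while C8 is the outer alkyne carbon and bears one hydrogen. All four reacting atoms are carbons, and the molecule carries no substituent beyond these two groups.

Its class: steps of two public data sets, computed anew, in which bonds between the same elements form, break and change their order in the same pattern.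

Now set the two sides next to each other. On the right, the aldehyde carbon is joined to the other end of the three-carbon unit C9, C6, C8, so C7-C8 forms and C7-C9 breaks. That is one bond formed and one broken. Inside the unit, two bonds change their order: C9-C6 rises to a double bond, and C6-C8 drops from a triple to a double bond. The carbon-oxygen double bond stays as drawn, and every carbon keeps the hydrogens it had. At the saddle point, C7, C9, C6 and C8 form a ring of four atoms. The product is an allene, and what is new in it is the pair of adjacent double bonds meeting at C6: C8 now bears the aldehyde group and one hydrogen, and C9 closes the chain as a methylene end.

Electronic energies in the gas phase, barriers from the minimum at the reactant end of the path; both levels on geometries from B3LYP-D3(BJ)/def2-SVP.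

56.5 kcal/mol at B3LYP/def2-SVP, 55.7 kcal/mol at B3LYP-D3(BJ)/def2-SVP: this step's barrier moves by -0.8 kcal/mol between the two.

Eight of ten of the 32 steps of its class computed alike show a move between -1.7 kcal/mol and -0.5 kcal/mol, with a median of -0.9 kcal/mol: this step lies inside that span.

Add the class's median to a barrier at B3LYP/def2-SVP: in eight of ten or more of these steps the sum lay within 0.8 kcal/mol of the barrier at B3LYP-D3(BJ)/def2-SVP; on a next step of the class allow for as much.

For this step too the sum came within the allowance: 55.6 kcal/mol, 0.1 kcal/mol from its barrier at B3LYP-D3(BJ)/def2-SVP; taken as it is, the barrier at B3LYP/def2-SVP misses that at B3LYP-D3(BJ)/def2-SVP by 0.8 kcal/mol; this step is one of the 32 steps counted.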